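`C[S@+]([O-])c1cc(F)c(N(C[CH:6]=[CH2:1])C(=O)C2=NOC3(CCN(c4nc(-c5ccccc5)no4)CC3)C2)[c:9]c1F`

You have two bonds to watch, C1-C9 and C1-C6, and here is the step as drawn: `C[S@+]([O-])c1cc(F)c(N(C[CH:6]=[CH2:1])C(=O)C2=NOC3(CCN(c4nc(-c5ccccc5)no4)CC3)C2)[c:9]c1F>>C[S@+]([O-])c1cc(F)c2[c:9](c1F)[CH2:1][CH:6]CN2C(=O)C1=NOC2(CCN(c3nc(-c4ccccc4)no3)CC2)C1`. C1-C9 forms, and it is the one new bond. C1-C6 turns into a single bond. Nothing breaks in the drawing. This is a six-membered ring closure by an aryl radical on an allyl group.

What sits on the reacting atoms? C9 is a carbon of the benzene ring that carries no hydrogen, and the unpaired electron is drawn on it. One ring neighbour of C9 bears the nitrogen, and the other bears a fluorine. C1 is the terminal methylene of the allyl group. C6 is the inner carbon of that group, joined through a methylene to the same nitrogen, which also carries the amide carbonyl. In the product, the unpaired electron is drawn on C6.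

So what is open? How far apart are C1 and C9 at the saddle, and has C1-C6 stretched there? The saddle structure has C1-C9 at 2.39 Å at the transition state, beside C1-C6 at 1.34 Å at the transition state. Now compare the two sides: you have C1-C6 at 1.32 Å at the path's reactant end and a C1-C6 distance of 1.49 Å at the path's product end. The new bond stands at a C1-C9 distance of 1.51 Å at the product end of the path.

How high is the climb? The geometries and energies rest on a neural network potential named OrbMol v2. You need one convention now: values are gas-phase free energy (Grimme's treatment of low modes, 1 atm and 298 K), counted from the starting minimum. The computation yields a barrier that comes to 2.0 kcal/mol. And where does the step finish? It comes out with a reaction energy of -41.0 kcal/mol from one end of the path to the other. The path was followed from a single starting conformer. The potential aims to copy ωB97M-V/def2-TZVPD.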